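In the diene `[CH2:2]=[C:8]1CC[C:9]1=[CH2:3]` each reacting end is a bare methylene group, C2 on C8 and C3 on C9, and C8 and C9 are neighbours in a four-membered ring. In the aldehyde `[O:4]=[CH:1]CC(F)F` the carbonyl carbon C1 carries one hydrogen and a methylene group that leads on to a difluoromethyl group. As a whole the step is `C1C[C:9](=[CH2:3])[C:8]1=[CH2:2].FC(F)C[CH:1]=[O:4]>>FC(F)C[C@H:1]1[CH2:2][C:8]2=[C:9](CC2)[CH2:3][O:4]1`. The step drawn here, read from left to right, is a hetero-Diels-Alder reaction of a diene with a heterodienophile. In the drawing, C2-C1 forms, C3-O4 forms, C1-O4 drops to a single bond, C2-C8 drops to a single bond, C9-C3 drops to a single bond and C8-C9 rises to a double bond. The product keeps the four-membered ring, fused to a new six-membered ring that holds O4.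

The forecaster reasoned that carbonyl groups were sluggish partners in this cycloaddition since the carbon-oxygen pi bond was strong and polarized. It expected a barrier above that of an all-carbon case. The difluoromethyl group should lower the pi-star level of the aldehyde slightly and help modestly. The forecaster judged that the ring would lock the diene cis and spare it any conformational penalty. The forecaster argued that turning two exocyclic double bonds into one ring double bond and two new sigma bonds would return more energy than in an ordinary diene. Trading a carbon-oxygen pi bond for a sigma bond should return less than in the all-carbon analogue, and that should temper the reaction energy.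

To put numbers on the step, unless something else is named, an energy here is an electronic energy at ωB97M-V/def2-TZVP on geometries from B3LYP-D3(BJ)/def2-SVP in the gas phase and a barrier is counted from the separated molecules. The calculation gives a 23.9 kcal/mol barrier above the separated molecules, in electronic energy at ωB97M-V/def2-TZVP//B3LYP-D3(BJ)/def2-SVP in the gas phase. Concerning the height of the climb, the blind forecast of 25.0 kcal/mol for the barrier in electronic energy above the separated molecules at ωB97M-V/def2-TZVP//B3LYP-D3(BJ)/def2-SVP in the gas phase lies 1.1 kcal/mol over the calculated value and counts as a hit.

The same saddle point can also be counted from the minimum at the reactant end of the path, and that count comes to a 28.6 kcal/mol barrier above the complex of the two partners, in electronic energy at ωB97M-V/def2-TZVP//B3LYP-D3(BJ)/def2-SVP in the gas phase. The two zeros can also be compared at the level of the geometries. Counted from the complex of the two partners the barrier in electronic energy at B3LYP-D3(BJ)/def2-SVP in the gas phase is 7.5 kcal/mol higher than counted from the separated molecules. Keep basis-set superposition in mind: with a double-zeta basis, partners that sit close use each other's basis functions, so the complex and the saddle point both come out a few kcal/mol too low relative to the separated molecules.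

The choice of level is a separate matter: one set of structures, the saddle point and the minima on both sides as optimised at B3LYP-D3(BJ)/def2-SVP, gives a barrier in electronic energy above the separated molecules in the gas phase of 16.9 kcal/mol at B3LYP-D3(BJ)/def2-SVP, 22.2 kcal/mol at B3LYP-D3(BJ)/def2-TZVP, 23.0 kcal/mol at ωB97X-D/6-311+G(d,p), 25.0 kcal/mol at ωB97X-D/def2-TZVP and 23.9 kcal/mol at ωB97M-V/def2-TZVP. Set against the geometry's own level, in electronic energy in the gas phase, the change from B3LYP-D3(BJ)/def2-SVP to B3LYP-D3(BJ)/def2-TZVP//B3LYP-D3(BJ)/def2-SVP raises the barrier, counted from the separated molecules, by 5.3 kcal/mol. Keeping that reference, in electronic energy in the gas phase, the change from B3LYP-D3(BJ)/def2-SVP to ωB97X-D/6-311+G(d,p)//B3LYP-D3(BJ)/def2-SVP raises the barrier, counted from the separated molecules, by 6.1 kcal/mol. Likewise, in electronic energy in the gas phase, the change from B3LYP-D3(BJ)/def2-SVP to ωB97X-D/def2-TZVP//B3LYP-D3(BJ)/def2-SVP raises the barrier, counted from the separated molecules, by 8.1 kcal/mol.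

The path leads on to the product. The step shows a reaction energy of -20.5 kcal/mol between the minima at the two ends of the path, in electronic energy at ωB97M-V/def2-TZVP//B3LYP-D3(BJ)/def2-SVP in the gas phase. The same minima give a reaction energy of -17.4 kcal/mol between the minima at the two ends of the path, in electronic energy at B3LYP-D3(BJ)/def2-SVP in the gas phase. The two sides show a reaction energy of -25.2 kcal/mol between the separate, relaxed molecules of the two sides, in electronic energy at ωB97M-V/def2-TZVP//B3LYP-D3(BJ)/def2-SVP in the gas phase. On the balance of the whole step, the blind forecast of -31.0 kcal/mol for the reaction energy in electronic energy between the separate, relaxed molecules of the two sides at ωB97M-V/def2-TZVP//B3LYP-D3(BJ)/def2-SVP in the gas phase lies 5.8 kcal/mol under the calculated value.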